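Question: for the step `c1(cc(N)c(/C=C/[C:9]#[CH:8])c(OCC)n1)C(NCc1ccc(cc1)S(=O)(C)=O)=O.[N-:2]=[N+:7]=[N:1]C1CCCCC1>>C1CC(CCC1)[n:1]1[c:9](/C=C/c2c(N)cc(C(NCc3ccc(S(=O)(C)=O)cc3)=O)nc2OCC)[cH:8][n:2][n:7]1`, how high does the barrier lie, and how long are the forming bonds at the transition state?

The drawn structures come first. In the substrate, C9 carries a vinyl bridge and is triply bonded to C8, the terminal carbon with its hydrogen. The bridge joins a pyridine ring that also carries an amino group, an ethoxy group and an amide. In the cyclohexyl azide, the cyclohexyl ring stands on N1, N7 is the central nitrogen and N2 is the terminal one. In the product, C8 is bonded to N2 and C9 is bonded to N1. The product holds a five-membered triazole ring. In kind, the step is a cycloaddition of an azide to a terminal alkyne that gives the 1,5-triazole.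

The forecaster was given the drawings, the bonds that change, the method and what was asked, but no number. The forecaster reasoned that conjugation through the vinyl bridge would lower the barrier slightly. It reasoned that neither partner was strongly activated, so it expected no great drop in the barrier. The forecaster argued that the bound partners would lose some of their contact at the transition state and that this would add a little. It expected a further small cost from the cyclohexyl group lying close to the substituent on C9. The forecaster reasoned that the secondary carbon on N1 and the substituent on C9 would hold that pair apart. It expected the terminal pair N2 and C8 to approach more closely, so it guessed the bond between them to be the shorter one.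

Both geometries and energies come from a neural network potential named OrbMol v2. The potential was built to copy ωB97M-V/def2-TZVPD. Energies and geometries both include a correction from a small network taught on related steps at the potential's target DFT level. Gas-phase electronic energy is meant, measured from the partners' complex.

The calculation arrives at a barrier of 25.7 kcal/mol. The blind guess of 24.0 kcal/mol for the barrier lies 1.7 kcal/mol under the calculated value. Only one starting conformer and arrangement of the partners was followed.

The step as a whole carries a -64.4 kcal/mol reaction energy from one end of the path to the other.

Next come the bonds at the saddle point. GFN2-xTB gave the Wiberg bond orders and the charges. The alkyne carbons show a C8-C9 bond order of 2.48 at the saddle point. The azide chain shows an N1-N7 bond order of 1.49 and an N7-N2 bond order of 2.01.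

The forming bond at the terminal alkyne carbon carries a C8-N2 bond order of 0.35. Its length comes to C8-N2 at 2.03 Å at the saddle point. The forecast of 2.05 Å for C8-N2 is 0.02 Å longer than the calculated value.

The forming bond at the substituted alkyne carbon carries a C9-N1 bond order of 0.22. Its length comes to C9-N1 at 2.21 Å at the transition state. The forecast of 2.27 Å for C9-N1 is 0.06 Å longer than the calculated value.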